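`[Au+:3]<-1(<-[P:1](C2CCCCC2)(C2CCCCC2)c2ccccc2-c2c(cccc2OC)OC)<-[CH:2]#[C:4]1CN[C:6](c1cc(C2CCC2)n[nH]1)=[O:5]>>[Au:3](<-[P:1](C1CCCCC1)(c1c(-c2c(cccc2OC)OC)cccc1)C1CCCCC1)/[CH:2]=[C:4]1\C[NH+]=[C:6](c2cc(n[nH]2)C2CCC2)[O:5]1`

Begin at the far end of the cation, where a pyrazole carries a cyclobutyl group on the carbon beside its bare nitrogen. The ring carbon beside its hydrogen-bearing nitrogen carries the amide carbon C6, double-bonded to O5. From C6 the chain runs through the amide nitrogen and a methylene to C4, the inner carbon of a terminal alkyne whose outer carbon, C2, carries the hydrogen. Both alkyne carbons face Au3, the end of the walk. An arrow marks a ligand atom that lends electrons to the metal, and arrows from neighbouring carbons stand together for one side-on hold. The ligands on Au3 at the start include a dimethoxybiphenylyl dicyclohexylphosphine. The step is the attack of an amide oxygen on an alkyne bound to gold. By the drawing, C4-O5 forms, and Au3-C4 breaks. The new ring runs through O5, C6, the nitrogen, the methylene and C4, while the nitrogen ends with a hydrogen and a double bond to C6; O5-C6 drops to a single bond, and C2-C4 to a double bond. The system bears one positive charge in all, and no counterion was included. Behind both geometries and energies stands a neural network potential, OrbMol v2.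

How far has O5 come at the saddle point, and how much of its hold on C4 has the gold given up there? Does the line from P1 through the gold to C2 stay straight, and how far has the alkyne moved toward an alkene?

C4-O5 passes from 2.04 Å at the transition state to 1.47 Å after the step. Before the step Au3-C4 is 2.29 Å, at the saddle point 2.70 Å, after the step 2.96 Å. At the saddle point Au3-C2 reads 2.12 Å; it is 2.26 Å before the step and 2.06 Å after the step. At the saddle point the angle Au3-C2-C4 comes to 103°; it is 76° before the step and 121° after the step. At the transition state the angle P1-Au3-C2 is 178°, after the step 176°. C2-C4 moves from 1.22 Å through 1.25 Å in the transition structure to 1.31 Å. OrbMol v2 aims to copy ωB97M-V/def2-TZVPD. On the amide side, at the transition state O5-C6 measures 1.24 Å; it is 1.22 Å before the step and 1.29 Å after the step.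

Energies are gas-phase electronic energy, counted from the starting minimum; a small network taught on like steps at ωB97M-V/def2-TZVPD adjusted the electronic energies and left the geometries unchanged. The path passes through a saddle point 6.8 kcal/mol above the start. The barrier rests on one starting conformer. The second minimum sits 4.9 kcal/mol below the first. The product faces a return barrier of 11.7 kcal/mol. The earlier and later steps of the cycle were not computed.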